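`C[C:2]#[N+:4][CH-:1][C:5](C#N)=[C:9](C)[CH3:3]`

How high is the barrier when a hydrogen travels along this chain, and what else changes from member to member as the group on C5 is swapped?

Let us start with the two bonds in `C[C:2]#[N+:4][CH-:1][C:5](C#N)=[C:9](C)[CH3:3]>>C/[CH:2]=[N:4]/[CH:1]=[C:5](/C#N)[C:9](C)=[CH2:3]`: H3-C2 forms and H3-C3 breaks. That is the whole journey of the hydrogen. H3 sits on the methyl carbon C3 in the reactant and on C2 in the product. To see what lies between those two atoms, read the chain atom by atom: C3, C9, C5, C1, N4, C2.

Now look at how the drawing changes along that chain. In the reactant, `C[C:2]#[N+:4][CH-:1][C:5](C#N)=[C:9](C)[CH3:3]`, C9 and C5 share a double bond, N4 carries a formal plus charge and a triple bond to C2, and C1 carries a formal minus charge. The product, `[CH2:3]=[C:9](C)/[C:5](C#N)=[CH:1]\[N:4]=[CH:2]\C`, carries no formal charges at all. Its double bonds lie between C3 and C9, between C5 and C1, and between N4 and C2. Reading across, C3-C9 rises to a double bond, C5-C1 rises to a double bond, and C9-C5 drops to a single bond. All five members share this reorganisation, with the same labels on the same chain atoms and the same H3 moving from C3 to C2.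

What, then, differs? Only the group on C5. That atom has C1 and C9 as its neighbours in the chain. It stands two bonds from C3 and three bonds from C2, and it takes part in neither H3-C2 nor H3-C3. Any influence of the group therefore has to reach the moving hydrogen from a position inside the chain, a position the hydrogen never touches.

Let us sort the groups by what the drawings show. In the propyl member, `C[C:2]#[N+:4][CH-:1][C:5](CCC)=[C:9](C)[CH3:3]`, C5 bears a straight chain of carbon and hydrogen. In the isopropyl member, `C[C:2]#[N+:4][CH-:1][C:5](=[C:9](C)[CH3:3])C(C)C`, the group also holds carbon and hydrogen alone, but it branches at the attached carbon. In the trifluoromethyl member, `C[C:2]#[N+:4][CH-:1][C:5](=[C:9](C)[CH3:3])C(F)(F)F`, the attached carbon carries three fluorine atoms, and in the cyano member the attached carbon is triple-bonded to nitrogen. The acetoxy member, `C[C:2]#[N+:4][CH-:1][C:5](OC(C)=O)=[C:9](C)[CH3:3]`, is joined to C5 through an oxygen atom, and that oxygen leads on to a carbonyl carbon. Sorted by the attached atom, four members bond to C5 through carbon and the acetoxy member through oxygen.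

That leaves three open questions. How high is each barrier? How far has H3 moved at the top? And does the energy of the overall reaction go along with the barrier?

For the heights we need energies, and a convention for reading them: unless the sentence names something else, read every energy as electronic energy at ωB97M-V/def2-TZVP on geometries from B3LYP-D3(BJ)/def2-SVP in the gas phase and every barrier as measured from the reactant at its lowest located minimum. With that in place, here are the five members: in rising order of the barrier in electronic energy above the reactant at its lowest located minimum at ωB97M-V/def2-TZVP//B3LYP-D3(BJ)/def2-SVP in the gas phase: the trifluoromethyl member, 12.1 kcal/mol; the isopropyl member, 13.7 kcal/mol, and the cyano member, 14.0 kcal/mol, about the same; the propyl member, 15.7 kcal/mol, and the acetoxy member, 15.9 kcal/mol, about the same. Seen as a whole, the barriers cover a range of 3.8 kcal/mol between the lowest and the highest value of the barrier in electronic energy above the reactant at its lowest located minimum at ωB97M-V/def2-TZVP//B3LYP-D3(BJ)/def2-SVP in the gas phase in the series. Its companion from the geometry calculation is a range of 4.1 kcal/mol between the lowest and the highest value of the barrier in electronic energy above the reactant at its lowest located minimum at B3LYP-D3(BJ)/def2-SVP in the gas phase in the series.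

Next, take the saddle point itself, the structure at the top of the climb, with H3 between C3 and C2. How far has the transfer come there? For this question and for the charges below, one more convention: the bond orders are of Wiberg's kind, in the IAO basis and the charges are IAO charges, at B3LYP-D3(BJ)/def2-SVP. On the position of the saddle point along the path, the transition state is central in all five members. Let us take one member closely. H3-C3 and H3-C2 are about equally far along at the transition state of the trifluoromethyl member, and its optimised structure has lengths of 1.45 Å for H3-C2 and 1.29 Å for H3-C3 at the transition state of the trifluoromethyl member. Set the others beside it. The acetoxy member shows lengths of 1.45 Å for H3-C2 and 1.29 Å for H3-C3 at the transition state of the acetoxy member, and the cyano member shows lengths of 1.44 Å for H3-C2 and 1.30 Å for H3-C3 at the transition state of the cyano member. The propyl member has lengths of 1.44 Å for H3-C2 and 1.30 Å for H3-C3 at the transition state of the propyl member, and the isopropyl member has lengths of 1.45 Å for H3-C2 and 1.30 Å for H3-C3 at the transition state of the isopropyl member.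

What about the charge on the atoms taking part in the transfer? Begin with the hydrogen in transit. The trifluoromethyl member has a charge of 0.13 e on H3 at the transition state of the trifluoromethyl member, and the cyano member has a charge of 0.13 e on H3 at the transition state of the cyano member. For the propyl member the calculation finds a charge of 0.12 e on H3 at the transition state of the propyl member, and for the isopropyl member a charge of 0.12 e on H3 at the transition state of the isopropyl member. Then turn to the atom receiving the hydrogen, where the cyano member has a charge of 0.05 e on C2 at the transition state of the cyano member and the propyl member has a charge of 0.03 e on C2 at the transition state of the propyl member. The atom giving up the hydrogen comes next, with a charge of -0.37 e on C3 at the transition state of the cyano member in the cyano member and a charge of -0.36 e on C3 at the transition state of the trifluoromethyl member in the trifluoromethyl member.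

Last, compare the two ends of the path, reactant against product, for each member. Here the calculation sets them out as follows: in rising order of the reaction energy in electronic energy between the reactant and the product, each at its lowest located minimum at ωB97M-V/def2-TZVP//B3LYP-D3(BJ)/def2-SVP in the gas phase: the isopropyl member, -28.9 kcal/mol; the trifluoromethyl member, -27.3 kcal/mol; the cyano member, -26.0 kcal/mol, and the propyl member, -26.0 kcal/mol, and the acetoxy member, -25.5 kcal/mol, about the same.

Does the reaction energy go along with the barrier here?

Among the five members, in five of the six pairs that differ in both, the lower barrier in electronic energy above the reactant at its lowest located minimum at ωB97M-V/def2-TZVP//B3LYP-D3(BJ)/def2-SVP in the gas phase goes with the lower reaction energy between the reactant and the product, each at its lowest located minimum, in the other one with the higher; in two further pairs the barrier differs though the reaction energy does not.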